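`C[C:4](C)=[N+:1](Cc1ccccc1)[BH3-:3]>>C[CH:4](C)[N:1](Cc1ccccc1)[BH2:3]`

`C[C:4](C)=[N+:1](C1OCCO1)[BH3-:3]>>C[CH:4](C)[N:1](C1OCCO1)[BH2:3]`

The two reactions shown share their class: either one, taken from left to right as drawn, is a hydride shift from boron to carbon in the Lewis adduct of a borane and an imine.

The single change between the two reactions is the group on N1: the benzyl member carries a benzyl group there, a methylene carbon bearing a phenyl ring, and the 1,3-dioxolan-2-yl member carries a five-membered ring of three carbon and two oxygen atoms, attached through the carbon that stands between the two oxygen atoms. On the left-hand side of each reaction, N1 bears a positive formal charge and is joined by a double bond to C4, which holds two methyl groups; N1 is also bonded to B3, which bears a negative formal charge and three hydrogen atoms, H3 among them. On the right-hand side, both formal charges are gone, C4 holds the former H3 beside its two methyl groups, and B3 holds two hydrogen atoms. The new bond on the right-hand side is H3-C4. The B3-H3 bond is lost, and C4-N1 drops to a single bond. On both sides of each reaction the changed group stands on N1, an atom whose bonds change. Its attaching carbon lies two bonds from C4 and two from B3.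

Two reaction energies within 1.0 kcal/mol of each other are too close to call; otherwise the more negative one is named as the lower; the same structures, those optimised in the gas phase, are used in both media; the reaction energies compared are electronic ones, from the single level B3LYP-D3(BJ)/def2-SVP; for both members the reaction energy is taken between the reactant and the product, each at its lowest located minimum, right-hand side less left-hand side.

The reaction energies in the gas phase are -23.1 kcal/mol (the benzyl member) and -29.5 kcal/mol (the 1,3-dioxolan-2-yl member), so that the 1,3-dioxolan-2-yl member lies 6.4 kcal/mol lower.

In a conductor-like polarizable continuum model of toluene, -19.8 kcal/mol is computed as the reaction energy of the benzyl member, -26.2 kcal/mol as that of the 1,3-dioxolan-2-yl member; the two differ by 6.4 kcal/mol, with the 1,3-dioxolan-2-yl member the lower.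

The 1,3-dioxolan-2-yl member's reaction energy less the benzyl member's equals the energy of an exchange on paper, in which the 1,3-dioxolan-2-yl member's reaction runs forwards and the benzyl member's backwards.

As the medium changes, the benzyl member's reaction energy shifts by +3.3 kcal/mol, the 1,3-dioxolan-2-yl member's by +3.3 kcal/mol: the difference stays at -6.4 kcal/mol, the same to the tenth.

For this class the count runs over 130 pairs, which draw on 95 reactions: the median sizes are 3.2 kcal/mol for the shift of a reaction energy and 0.3 kcal/mol for the change of a difference; in eight pairs out of ten the change stays at 0.5 kcal/mol or less; 86 pairs can be ranked in the gas phase, and in the conductor-like model of toluene the ranking is unchanged in 78, reversed in none and lost, as too close, in 8; this pair is one of the pairs counted for the class.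

Given a further pair from this class, the difference in the gas phase serves as the estimate in the conductor-like model of toluene, to within 0.5 kcal/mol eight times out of ten; the ranking is kept in 78 of 86 ranked pairs; single reaction energies are shifted at least twice as much, 3.2 kcal/mol against 0.3 kcal/mol in the median; the 0.5 kcal/mol reflects how the differences scatter, not how accurate the continuum model is.

The rule holds exactly here: the difference is the same to the tenth at both settings; the ranking is the same both times: the 1,3-dioxolan-2-yl member lies lower in the gas phase and in the conductor-like model of toluene.

How often such an estimate holds was counted on some computed cases of the class; for further cases it may hold less often.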